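Look with me at the groups on the reacting atoms in this reaction: `CC(C)C[C@@H:6]([CH:7]=[CH2:3])[N+:4](C)(C)[O-:9]>>CC(C)C/[CH:6]=[CH:7]\[CH2:3][O:9][N:4](C)C`. The step drawn here, read from left to right, is a [2,3]-Meisenheimer rearrangement of an allylic amine oxide. What do you have on the left? N4 carries two methyl groups, the oxygen O9 and the carbon C6, with a formal plus charge on N4 and a formal minus charge on O9. C6 is a stereocentre as drawn, and it bears one hydrogen, an isobutyl group and the vinyl group made up of C7 and C3, with C3 as its terminal methylene end. And on the right? You see a neutral open-chain molecule with no formal charges, in which O9 stands between N4 and the methylene carbon C3. Which bonds are new, and which are gone? You can read them off the two drawings: C3-O9 forms, and C6-N4 breaks. Along the carbon chain, C3-C7 drops to a single bond and C7-C6 rises to a double bond. What sits on that double bond? C6 now carries one hydrogen and the isobutyl group, C7 carries one hydrogen and C3, and the drawing places the isobutyl group and C3 cis to each other. The energies are electronic, in the gas phase; each reaction energy is taken between the reactant and the product, each at its lowest located minimum; one set of geometries, optimised at B3LYP-D3(BJ)/def2-SVP, serves both levels. For this step the calculation gives a reaction energy of -16.3 kcal/mol at B3LYP-D3(BJ)/def2-SVP and of -12.2 kcal/mol at B3LYP-D3(BJ)/def2-TZVP; that is a shift of +4.1 kcal/mol. In this class, with 33 steps counted, shifts run from +2.6 kcal/mol to +4.3 kcal/mol in eight cases of ten, with a median of +3.7 kcal/mol; among those counted, this step lies inside that span. Given a further step of the class, add 3.7 kcal/mol to its reaction energy at B3LYP-D3(BJ)/def2-SVP to estimate the one at B3LYP-D3(BJ)/def2-TZVP, with a margin of 1.1 kcal/mol, that span's farthest reach from its median; the margin is on the shift between the two levels alone, not on how accurate either level is. On this step: -16.3 kcal/mol plus 3.7 kcal/mol gives -12.6 kcal/mol; the value computed at B3LYP-D3(BJ)/def2-TZVP is -12.2 kcal/mol, a gap of 0.4 kcal/mol, inside the margin.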